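Student: How high is the barrier when the hydrogen in this aziridine moves from the ring carbon to the ring nitrogen, and what does the transition state look like?

Let us begin with what the forecaster could see, and what stayed hidden. It had the two drawn structures, the list of the bonds that change, the level and the medium. It had no energy, no length and no bond order from the calculation. The starting molecule is `O=C[C@@H]1[NH:6][CH2:9]1`, a three-membered ring of two carbons and one nitrogen, with a formyl group on one of the ring carbons. The other ring carbon is C9, a methylene group, and it is bonded directly to N6. In the step, C9-H9 breaks and N6-H9 forms. What comes out is `O=C[C@@H]1[NH2+:6][CH-:9]1`, in which the ring is still closed, N6 is drawn with a positive formal charge and two hydrogens, and C9 is drawn with a negative formal charge and one hydrogen. No second molecule takes part, so H9 has to pass from one atom to its direct neighbour.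

From this the forecaster reasoned that H9 would have to bridge C9 and N6 in a tight three-centre arrangement. It reasoned that a bridging hydrogen could keep good overlap with only one partner at a time, so that such a shift should be costly in itself. The forecaster noted that the ring stays intact and expected no relief from that side. The forecaster argued further that the negative carbon would have no substituent of its own to help it, since the formyl group was thought to be out of conjugation with C9. It thought that the positive charge on nitrogen would be offset only in part by the neighbouring negative carbon. The product was therefore expected to lie very high above the reactant in the gas phase. The forecaster concluded that the transition state should look like the product, with H9 expected to be already pulled away from C9 and close to its final place on N6. The barrier was expected to carry both costs, that of the shift itself and that of making the separated charges.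

Now to the calculation, starting with the geometry. At the outset the optimised structure has C9-H9 at 1.10 Å at the reactant end of the path. The saddle point is marked by a single imaginary frequency of 1228i cm-1, and there the breaking bond appears as C9-H9 at 1.38 Å at the transition state. For this distance, the forecast of 1.45 Å for C9-H9 came out 0.07 Å too long, which counts as a hit. The other side of the bridge is the new bond to nitrogen, which the saddle point shows as N6-H9 at 1.17 Å. The forecast of 1.25 Å for N6-H9 came out 0.08 Å too long, which counts as a hit. When the transfer is complete, the path ends with N6-H9 at 1.02 Å at the product end of the path.

Lengths tell only part of how far a bond has come, and bond orders tell the rest. A word on definitions: bond orders are Wiberg bond orders in the IAO basis and charges are IAO charges, at B3LYP-D3(BJ)/def2-SVP. The saddle point carries a bond order of 0.52 for N6-H9 at the transition state and a bond order of 0.38 for C9-H9. Set against the two ends of the path, N6-H9 has covered 57% of the way to its product bond order, and C9-H9 has covered 60% of the way to its product bond order. On average the two forming and breaking bonds stand at 59% of their change in bond order. On the place of the saddle point along the path, the blind forecast that the transition state would be late does not hold: the transition state is central.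

What remains is your question about the height. The convention comes before the energies: the level is M06-2X/def2-TZVP//B3LYP-D3(BJ)/def2-SVP in the gas phase and the energies are given in electronic energy, unless something else is named; a barrier is counted from the minimum at the reactant end of the path. The two ends of the path are separated by a reaction energy in electronic energy between the minima at the two ends of the path at M06-2X/def2-TZVP//B3LYP-D3(BJ)/def2-SVP in the gas phase that comes to 51.0 kcal/mol. The climb itself comes out as a barrier in electronic energy above the minimum at the reactant end of the path at M06-2X/def2-TZVP//B3LYP-D3(BJ)/def2-SVP in the gas phase that comes to 70.6 kcal/mol. Against that number, the blind forecast of 68.0 kcal/mol for the barrier in electronic energy above the minimum at the reactant end of the path at M06-2X/def2-TZVP//B3LYP-D3(BJ)/def2-SVP in the gas phase came out 2.6 kcal/mol too low.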